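The question is how high the barrier of `[CH:3]#[N+:8][CH2-:4].COc1cccc([C:9]#[CH:5])c1>>COc1cccc([C:9]2=[CH:5][CH2:4][N:8]=[CH:3]2)c1` stands and what its transition state looks like. What the forecaster could see were the structures, the bonds that change, the level and the medium; what it could not see was any number of the calculation.

The step drawn here, read from left to right, is a 1,3-dipolar cycloaddition of a nitrile ylide to an alkyne. Partner A is `[CH:3]#[N+:8][CH2-:4]`, which bears C3, C4 and N8, and partner B is `[CH:5]#[C:9]c1cccc(OC)c1`, which bears C5 and C9. Partner A is a chain of three atoms, C3, N8 and C4, with a formal positive charge on N8 and a formal negative charge on C4. Partner B carries a terminal triple bond between C5 and C9, and C9 is attached to an aryl ring whose methoxy group stands meta to the alkyne. Two bonds form, C3-C9 and C4-C5. In the product, C5 carries a double bond to C9, C4 is a methylene carbon, and N8 carries a double bond to C3. The ring of the product has five members.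

The forecaster reasoned that C4 would be the nucleophilic end of partner A (probably a mistake, as in this nitrile ylide that end is usually held to be C3) and should open the attack. On that premise, it reasoned that the terminal carbon C5 should be the natural target for C4. The forecaster expected C3-C9 to lag behind C4-C5 because C9 would be conjugated with the methoxyphenyl ring. It concluded that C4-C5 should be fairly advanced at the saddle point and that C3-C9 should stay much longer. It reasoned that the free-energy barrier would carry an entropy cost because two molecules would combine into one. The forecaster concluded that the transition state would be early because both forming bonds would stay long and the alkyne would stay nearly straight.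

Now the energies: energies are given in free energy (harmonic, 1 atm) at ωB97M-V/def2-TZVP//B3LYP-D3(BJ)/def2-SVP in the gas phase, unless something else is named, and a barrier is counted from the separated molecules. Across the whole step the calculation gives a -76.1 kcal/mol reaction energy in free energy (harmonic, 1 atm) between the separate, relaxed molecules of the two sides at ωB97M-V/def2-TZVP//B3LYP-D3(BJ)/def2-SVP in the gas phase. How high is the climb? Keeping the structures of the saddle point and of the minima on both sides as B3LYP-D3(BJ)/def2-SVP gave them, the barrier in free energy (harmonic, 1 atm) above the separated molecules in the gas phase is 18.7 kcal/mol at B3LYP-D3(BJ)/def2-SVP, 19.9 kcal/mol at B3LYP-D3(BJ)/def2-TZVP, 21.1 kcal/mol at ωB97X-D/6-311+G(d,p), 20.8 kcal/mol at ωB97X-D/def2-SVP and 20.8 kcal/mol at ωB97M-V/def2-TZVP. The blind forecast of 22.0 kcal/mol for the barrier in free energy (harmonic, 1 atm) above the separated molecules at ωB97M-V/def2-TZVP//B3LYP-D3(BJ)/def2-SVP in the gas phase came out 1.2 kcal/mol too high, which counts as a hit.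

Next comes the geometry of the saddle point. Along the path the bonds change in one stage. The optimised structure has a C3-C9 distance of 2.52 Å at the transition state, and the forecast of 2.60 Å for C3-C9 came out 0.08 Å too long, which counts as a hit. The other new bond shows a C4-C5 distance of 2.39 Å; the forecast of 2.22 Å for C4-C5 came out 0.17 Å too short. The path ends with a C3-C9 distance of 1.48 Å at the product end of the path and a C4-C5 distance of 1.50 Å.

How far have the bonds come at the saddle point? For this question, bond orders are Wiberg bond orders in the IAO basis and charges are IAO charges, at B3LYP-D3(BJ)/def2-SVP. The calculation has a C3-C9 bond order of 0.18 at the transition state and a C4-C5 bond order of 0.24. The bonds already present in the partners show a C9-C5 bond order of 2.60 and an N8-C4 bond order of 1.45. Between the partners, partner A has given up 0.11 e of charge at the transition state, and partner B has taken up 0.11 e of charge at the transition state. C3-C9 stands at 16% of its change in bond order at the transition state, and C4-C5 stands at 23% of its change in bond order. On average the two forming bonds stand at 20% of their change in bond order. On the position of the saddle point along the path, the blind forecast that the transition state would be early holds: the transition state is early.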